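A: Begin with the groups on the reacting atoms in `[C@@H]1(OC[C:6]([O-:9])=O)C=C[C@@H](C1)n1cnc2c(ncnc21)N.c1(ccc([CH2:7][Br:1])cc1)F>>[C@@H]1(C=C[C@H](C1)OC[C:6](=O)[O:9][CH2:7]c1ccc(F)cc1)n1c2ncnc(c2nc1)N.[Br-:1]`. In the fluorobenzyl bromide, C7 is a methylene carbon that carries Br1 and a para-fluorinated phenyl ring. In the substrate, O9 is a carboxylate oxygen on C6. C6 sits on a methylene group bound to an ether oxygen.

B: Which bonds change?

A: O9-C7 forms and C7-Br1 breaks. As drawn, the step is a halide displacement at carbon by a carboxylate.

B: What would one expect for the height of the climb, from the structures alone?

A: The forecaster reasoned that a delocalised carboxylate was a rather weak nucleophile and that this would raise the barrier. It reasoned that bromide was a far weaker base, so the step should run downhill, which should help. It thought the benzylic position would stabilise the transition state through overlap of the ring with C7.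

B: And the two bonds at the transition state?

A: The forecaster argued that a downhill step should give a transition state between early and balanced. It expected a stretched C7-Br1 and a forming O9-C7 that would remain long.

B: Now the calculation.

A: The neural network potential OrbMol v2 supplied both energies and geometries. Energies are gas-phase electronic energy, measured from the complex of both partners, if nothing else is said. GFN2-xTB yielded the Wiberg bond orders and the charges. The reactant has C7-Br1 measuring 1.99 Å at the reactant end. The saddle point shows lengths of 2.06 Å for O9-C7 and 2.46 Å for C7-Br1 in the transition structure. The product has O9-C7 measuring 1.45 Å in the path's last minimum. The blind guess of 2.02 Å for O9-C7 at the saddle point is 0.04 Å shorter than the calculated value. The forecast of 2.40 Å for C7-Br1 is 0.06 Å shorter than the calculated value.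

B: How far has each bond changed at the saddle point?

A: The optimised structure has O9-C7 with a bond order of 0.29 and C7-Br1 with a bond order of 0.50.

B: And the carboxylate's own bond to O9?

A: That same structure carries C6-O9 with a bond order of 1.39.

B: Which partner gives electrons?

A: The substrate has given up charge at the saddle point, and the fluorobenzyl bromide has taken up charge at the transition state.

B: How high is the climb?

A: The calculation puts the step at a barrier of 14.5 kcal/mol. The blind guess of 13.0 kcal/mol for the barrier lies 1.5 kcal/mol under the calculated value. The path started from a single initial conformer. The potential aims to copy ωB97M-V with def2-TZVPD.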